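Before the forecaster lay the drawn structures, the bonds that change and the terms of the question, and nothing more: it had seen no number of the calculation, neither an energy nor a length nor a bond order. The reaction as drawn is `Fc1ccc([C:9]#[N+:3][O-:1])cc1.C[C:6]#[CH:5]>>C[c:6]1[c:9](-c2ccc(F)cc2)[n:3][o:1][cH:5]1`. The step drawn here, read from left to right, is a 1,3-dipolar cycloaddition of a nitrile oxide to an alkyne. Partner A is `[O-:1][N+:3]#[C:9]c1ccc(F)cc1`, which bears O1, N3 and C9, and partner B is `[CH:5]#[C:6]C`, which bears C5 and C6. In partner A, C9 carries the fluorophenyl ring and is joined by a triple bond to N3, and N3 in turn carries O1; the formal charges are positive on N3 and negative on O1. In partner B, the triple bond runs between C5, which bears a hydrogen, and C6, which bears the methyl group. In the drawn product two bonds form, C9-C6 and O1-C5, and these close a ring of five atoms, with the fluorophenyl ring on C9 and the methyl group on C6.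

From these structures the forecaster reasoned that conjugation with the fluorophenyl ring would stabilise partner A and leave C9 somewhat less electrophilic than in a simple alkyl nitrile oxide. That should put the barrier a little above that of an unsubstituted dipole. The methyl group on C6 would act as a weak donor and would raise the electron density of the triple bond. The forecaster expected a barrier near the middle of its assumed range for a terminal alkyne and a conjugating aryl dipole. For the lengths, the forecaster expected C9-C6 to be the shorter forming bond because it mistook C9 for the more nucleophilic terminus, which in a nitrile oxide is the oxygen. It expected the hydrogen-bearing end C5 to be the better acceptor site for O1, which is probably mistaken, as the oxygen of a nitrile oxide usually prefers the substituted carbon of such an alkyne. The forecaster reasoned that O1-C5 would stay the longer of the two. The forecaster reasoned that both forming bonds would stay long relative to their product values and that the alkyne would be only partly bent, so it judged the transition state to be early.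

The calculation opens with the frontier orbitals of the two partners, where the gap from the HOMO of partner B to the LUMO of partner A at B3LYP-D3(BJ)/def2-SVP, 5.8 eV, is smaller than the gap from the HOMO of partner A to the LUMO of partner B at B3LYP-D3(BJ)/def2-SVP, 7.8 eV. The path between the two ends passes a saddle point with a single imaginary frequency of 455i cm-1. As for the motion at the saddle point, C9-C6 makes up 67% of the stretching of the two forming bonds in the imaginary mode, and O1-C5 makes up 33% of the stretching of the two forming bonds in the imaginary mode. Along the path the bonds change in one stage.

For the height of that saddle point, the level is ωB97M-V/def2-TZVP//B3LYP-D3(BJ)/def2-SVP in the gas phase, the energies are given in electronic energy and a barrier is counted from the complex of the two partners, unless something else is named. The calculation gives a 20.8 kcal/mol barrier at ωB97M-V/def2-TZVP//B3LYP-D3(BJ)/def2-SVP in the gas phase, in electronic energy, above the complex of the two partners. The blind forecast of 12.0 kcal/mol for the barrier in electronic energy above the complex of the two partners at ωB97M-V/def2-TZVP//B3LYP-D3(BJ)/def2-SVP in the gas phase was 8.8 kcal/mol too low. The step as a whole comes with a -77.3 kcal/mol reaction energy at ωB97M-V/def2-TZVP//B3LYP-D3(BJ)/def2-SVP in the gas phase, in electronic energy, between the minima at the two ends of the path.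

The geometry of the saddle point comes next. The optimised structure has C9-C6 at 2.24 Å at the transition state. The forecast of 2.25 Å for C9-C6 was 0.01 Å too long, which counts as a hit. At the oxygen end the structure shows O1-C5 at 2.26 Å. The forecast of 2.45 Å for O1-C5 was 0.19 Å too long. In the product ring the same two bonds appear as C9-C6 at 1.44 Å at the product end of the path and O1-C5 at 1.34 Å.

How far the bonds have come is a question of bond orders, and here the bond orders are of Wiberg's kind, in the IAO basis and the charges are IAO charges, at B3LYP-D3(BJ)/def2-SVP. The forming pair shows C9-C6 with a bond order of 0.26 at the transition state and O1-C5 with a bond order of 0.23. The bonds of the partners stand at N3-O1 with a bond order of 1.41, C9-N3 with a bond order of 2.08 and C6-C5 with a bond order of 2.59. C9-C6 has covered 22% of the way to its product bond order, and O1-C5 has covered 20% of the way to its product bond order. On average the two forming bonds stand at 21% of their change in bond order, with a synchronicity of 0.95 at the transition state. At the transition state, C9-C6 and O1-C5 are about equally far along. On the character of the saddle point, the blind forecast that the transition state would be early holds: this is an early transition state.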